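`C1=C[CH2:5][O:9]CCC1`

Question: for the loss of dihydrogen from C5 of `C1=CCOCCC1`, how does a forecast made from the structures alone compare, item by item, with the calculation?

The forecaster could see the labelled reaction `C1=C[CH2:5][O:9]CCC1>>C1=C[C-:5]=[O+:9]CCC1.[H][H]`, the list of bonds that change, and the level and medium that were asked for; it could see no energy, no length and no bond order. The drawing itself says this much. The reactant is a seven-membered ring with one oxygen atom and one carbon-carbon double bond. C5 is a methylene carbon that stands between O9 and that double bond. C5-H5a breaks, C5-H5b breaks, and H5a-H5b forms, so that `[H][H]` leaves and the ring remains as `[C-:5]1=[O+:9]CCCC=C1`, drawn with a negative formal charge on C5 and a positive one on O9.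

The forecaster reasoned that two strong bonds from carbon to hydrogen would have to be given up against only one new bond between the hydrogens and a partial gain between carbon and oxygen. It expected the step to cost a great deal of energy for that reason, and it expected a very high barrier. The forecaster thought that the oxygen lone pair and the neighbouring double bond would steady the carbon left behind, and that the allylic position should take a little off the barrier. The forecaster argued that so costly a step should have a transition state close to the products, and it therefore guessed a late one. The forecaster pictured the two hydrogens leaving unequally, with H5a expected to stay within reach of C5 at a moderately stretched distance and H5b expected to be much farther out.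

Now the geometry of the saddle point, taken bond by bond. At the start the optimised structure has C5-H5a at 1.11 Å at the reactant end of the path and C5-H5b at 1.10 Å. For the bond to H5a the calculation finds C5-H5a at 2.06 Å at the transition state. On this distance, the forecast of 1.28 Å for C5-H5a is 0.78 Å shorter than the calculated value. The bond to the other hydrogen appears as C5-H5b at 1.39 Å. The forecast of 1.70 Å for C5-H5b is 0.31 Å longer than the calculated value. Between the two hydrogens the same structure shows H5a-H5b at 0.90 Å, to be set beside H5a-H5b at 0.77 Å at the product end of the path.

How far each bond has come is a matter of bond orders, and a convention is needed: by bond order is meant the Wiberg bond order in the IAO basis, by charge the IAO charge, at B3LYP-D3(BJ)/def2-SVP. In these terms C5-H5a has made 73% of its change in bond order at the transition state, and C5-H5b has made 57% of its change in bond order. For the new bond, H5a-H5b has made 56% of its change in bond order, and on average the three forming and breaking bonds stand at 62% of their change in bond order. As to where the saddle point lies on the path, the blind forecast that the transition state would be late holds: the transition state is late.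

The height remains. The convention for energies: unless something else is named, an energy here is an electronic energy at ωB97M-V/def2-TZVP on geometries from B3LYP-D3(BJ)/def2-SVP in the gas phase, and a barrier is counted from the minimum at the reactant end of the path. The climb from the ring ether comes out as a barrier of 92.8 kcal/mol in electronic energy above the minimum at the reactant end of the path at ωB97M-V/def2-TZVP//B3LYP-D3(BJ)/def2-SVP in the gas phase. Against that number, the blind forecast of 86.0 kcal/mol for the barrier in electronic energy above the minimum at the reactant end of the path at ωB97M-V/def2-TZVP//B3LYP-D3(BJ)/def2-SVP in the gas phase lies 6.8 kcal/mol under the calculated value.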